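`CC(=O)[N-:4]/[N+:6](C)=[N:3]/C.c1cc([C:2]#[CH:1])co1>>CC(=O)[N:4]1[N:6](C)[N:3](C)[CH:1]=[C:2]1c1ccoc1`

`COC(=O)[N-:4]/[N+:6](C)=[N:3]/C.c1cc([C:2]#[CH:1])co1>>COC(=O)[N:4]1[N:6](C)[N:3](C)[CH:1]=[C:2]1c1ccoc1`

The pair shown is made of two reactions of a single class: from left to right as drawn, a 1,3-dipolar cycloaddition of an azimine to an alkyne each time.

Single change between the two structures: the group on N4. The acetyl member carries an acetyl group there, the methoxycarbonyl member a methoxycarbonyl group. Left-hand side, both members: two separate molecules. One is the azimine, a chain of three nitrogens N3, N6, N4, with a methyl group on N3 and another on N6, a formal plus charge on N6 and a formal minus charge on N4. The other is the alkyne, with C1 as its terminal carbon, bearing hydrogen, and C2 bearing a furan ring. Right-hand side: one molecule, with a five-membered ring running N4, N6, N3, C1, C2 and back to N4, and no formal charges. Two bonds are new: N3-C1 and N4-C2. What's gone: the N3-N6 double bond drops to a single bond, and the C1-C2 triple bond drops to a double bond.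

Now where the changed group sits. N4 is one of the atoms whose bonds change, and the group stands directly on it on each side: on the left-hand side on the charged end of the chain, on the right-hand side on a ring atom whose new neighbour is C2. The group's carbonyl carbon is the atom bonded to N4. The methyl carbon of the acetyl member and the methoxy oxygen of the methoxycarbonyl member are both attached to that carbonyl carbon, two bonds from N4.

Both reaction energies are defined alike: the difference between the separate, relaxed molecules of the two sides, with the left-hand side subtracted; lower means further towards the negative; at 1.0 kcal/mol or less apart, two reaction energies are too close to call; what is compared throughout is the electronic reaction energy in the gas phase; at neither level is a structure relaxed again: reactants and products stand as optimised at B3LYP-D3(BJ)/def2-SVP.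

At B3LYP-D3(BJ)/def2-SVP, -65.9 kcal/mol is computed as the reaction energy of the acetyl member, -63.3 kcal/mol as that of the methoxycarbonyl member; the acetyl member's reaction energy is the lower of the two, by 2.6 kcal/mol.

At ωB97M-V/def2-TZVP the acetyl member shows a reaction energy of -63.6 kcal/mol, the methoxycarbonyl member one of -61.6 kcal/mol: a difference of 2.0 kcal/mol, and the acetyl member lies lower.

The difference, the methoxycarbonyl member's reaction energy less the acetyl member's, is itself a reaction energy: that of a formal exchange, the methoxycarbonyl member's reaction run forwards and the acetyl member's run backwards.

The shifts from B3LYP-D3(BJ)/def2-SVP to ωB97M-V/def2-TZVP are +2.3 kcal/mol (the acetyl member) and +1.7 kcal/mol (the methoxycarbonyl member); the difference reads +2.6 kcal/mol at B3LYP-D3(BJ)/def2-SVP and +2.0 kcal/mol at ωB97M-V/def2-TZVP and so changes by 0.6 kcal/mol.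

The count for this class covers 570 pairs built from 377 reactions: signs aside, the median is 1.6 kcal/mol for a reaction energy's shift and 1.1 kcal/mol for a difference's change, and 2.0 kcal/mol bounds the change in eight pairs out of ten; ranking is possible at B3LYP-D3(BJ)/def2-SVP for 447 pairs: at ωB97M-V/def2-TZVP the ranking comes out the same in 417, opposite in 1, too close to call in 29; that count includes this pair.

If the pair is a new one of this class, the difference at ωB97M-V/def2-TZVP can be put equal to the one at B3LYP-D3(BJ)/def2-SVP, a rule that is off by 2.0 kcal/mol or less eight times out of ten; the ranking is kept in 417 of 447 ranked pairs; for a single reaction energy the median shift is 1.6 kcal/mol, above the difference's 1.1 kcal/mol yet under two times that; agreement between the two settings is counted; the accuracy of either level is a separate matter.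

In this pair the difference changes by 0.6 kcal/mol, within the rule's 2.0 kcal/mol; the acetyl member stays the lower member, at B3LYP-D3(BJ)/def2-SVP and at ωB97M-V/def2-TZVP.

How often such an estimate holds was counted on some computed cases of the class; for further cases it may hold less often.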